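Begin at the reactant end of the path, before any bond has started to change. What do you have in front of you? Two molecules lie side by side in one complex, and this is the reaction that joins them: `CC[C:6]#[N+:2][N-:3]C.N#C[C:8]#[C:4]C#N>>CC[c:6]1[n:2][n:3](C)[c:4](C#N)[c:8]1C#N`. The step drawn here, read from left to right, is a 1,3-dipolar cycloaddition of a nitrile imine to an alkyne.

Take the nitrile imine, `CC[C:6]#[N+:2][N-:3]C`, and read it from the carbon end. C6 carries an ethyl group and is drawn with a triple bond to N2. N2 bears the formal plus charge and is bonded to N3. N3 bears the formal minus charge and carries a methyl group. What are the ends of this three-atom chain? They are C6 and N3, and each of them takes up a new bond in this step.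

Now the alkyne, `N#C[C:8]#[C:4]C#N`. C8 and C4 are joined by a triple bond, and each of these two carbons carries a cyano group and nothing else. As drawn the molecule is symmetric, so the labels are all that tell C8 from C4.

Which bonds change? Two bonds form. The new bond C6-C8 joins the carbon with the ethyl group to one alkyne carbon, and the new bond N3-C4 joins the nitrogen with the methyl group to the other alkyne carbon. What about the two triple bonds? Neither of them breaks. C6 stays joined to N2 and C8 stays joined to C4, and each pair goes from the triple bond of the drawing to a bond of the new ring.

Now walk around the product, `CC[c:6]1[n:2][n:3](C)[c:4](C#N)[c:8]1C#N`. You go from C6 to N2, on to N3, then to C4, then to C8, and back to C6: that is a five-membered ring, a pyrazole. Where has each group ended up? The ethyl group is on C6, the methyl group is on N3, and the cyano groups are on C4 and C8. So the two cyano groups stand on neighbouring ring carbons, the ethyl group stands next to one of them, and the methyl group stands next to the other.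

Energies are electronic, at B3LYP-D3(BJ)/def2-SVP in the gas phase, counted from the complex of the two partners; how far a bond has come means the share made of its change in Wiberg bond order between the path's two ends. 2.6 kcal/mol up to the saddle point, -104.4 kcal/mol from end to end of the path. At the saddle point C6-C8 measures 2.39 Å (bond order 0.18) and N3-C4 measures 2.38 Å (bond order 0.19). There the two forming bonds have come 12% of their way on the mean; in its class, 149 steps computed alike, the median is 15% and eight of ten lie between 13% and 17%: this step lies at the lower edge of that span, within a point of its end. These steps split at their median reaction energy, -107.9 kcal/mol: the more downhill half has its saddle points at a median of 14%, the other half at 16%: 2 points apart, the more downhill half the less far along, but step by step the tie is weak (a correlation of +0.44 between reaction energy and progress; under +0.50): in this class the two halves do not part clearly; this step is of the less downhill half. Beside two other classes computed alike, from the most downhill on, each with its median reaction energy and the median of how far the bonds have come at its saddle points: this step's own class, 149 steps: -107.9 kcal/mol, 15%; 32 steps of the kind a cycloreversion of a primary ozonide to a carbonyl oxide and a carbonyl compound: -10.1 kcal/mol, 54%; 32 steps of the kind a [2+2] cycloreversion of a cyclobutanone to a ketene and an alkene: +22.7 kcal/mol, 52%. In this step's class the bonds have come within 2 points of the class's median in eight of ten or more of the steps: so much to allow for on a next step of the class.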